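Two bonds change in `n1c(CCCC)n(Cc2cc(ccc2)-c2[nH]nnn2)c([c:8]1[Cl:3])Cc1nnn[nH]1.C1CCC[NH:2]1>>[nH]1nnnc1Cc1[c:8]([NH+:2]2CCCC2)nc(CCCC)n1Cc1cccc(-c2nnn[nH]2)c1.[Cl-:3]`: C8-N2 forms and C8-Cl3 breaks. The step is an attack by a neutral amine on a chlorine-bearing heteroaryl carbon.

I read the drawing. C8 is a ring carbon, bonded to a ring nitrogen and to the ring carbon that bears a methylene group. N2 is the ring nitrogen of the pyrrolidine and bears one hydrogen. In the product N2 keeps that hydrogen and carries a positive formal charge, and Cl3 stands alone as chloride. The charges balance: neutral on the left, plus and minus on the right.

Now I want the height of this step. How high is the barrier? In which kind of energy? Counted from where? I take these one at a time.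

I fix the setting now: gas-phase electronic energy is meant, counted from the separated molecules, unless noted. The neural network potential OrbMol v2 gave energies and coordinates.

I begin with the bare number. This step has a barrier of 24.0 kcal/mol, in electronic energy, above the separated molecules. The path was followed from a single starting conformer.

Next comes the kind of energy. I go straight to free energy with low modes after Grimme. In that treatment each vibration's entropy lies between that of a harmonic oscillator and that of a free rotor, the softer the vibration the closer to the rotor, while zero-point energy and enthalpy stay harmonic. Free energy (low modes treated after Grimme, at 298 K and 1 atm) in place of electronic energy lifts the barrier counted from the separate molecules by 14.8 kcal/mol. I note a barrier of 38.8 kcal/mol, in free energy, above the separate molecules.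

Now the zero. From where do I count? Two partners offer two choices, and so far I have used the isolated molecules. Counting from the complex of both partners instead of the separated molecules puts 11.3 kcal/mol on the electronic barrier. I write down a barrier of 35.3 kcal/mol, in electronic energy, above the complex of both partners. The free-energy counterpart is a barrier of 36.6 kcal/mol, in free energy, above the two partners' complex.

One thing remains: where the step leads. The reaction has a -25.1 kcal/mol reaction energy, in electronic energy, from start to end of the path, the products staying together as an ion pair (counted from the reactants' complex, not from the separate molecules). The potential stands in for ωB97M-V with def2-TZVPD. To agree with DFT on like steps, the energy of the saddle point was lowered by three tenths of a kcal/mol.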